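When the group on the ring of these allyl ethers changes, how high is the barrier of the rearrangement, and what else differs from member to member?

Let us read the drawing before touching any energy, with the methoxy member as the model: `COc1c[cH:3][cH:7][cH:10][c:5]1[O:2][CH2:6][CH:11]=[CH2:12]>>COC1=C[CH:3]=[CH:7][C@H:10]([CH2:12][CH:11]=[CH2:6])[C:5]1=[O:2]`. The allyl group hangs on O2 through its methylene carbon C6, and O2 hangs on the ring carbon C5. C5 has two ring neighbours. One is C10, which carries a hydrogen and will take up the allyl group; the other carries the methoxy group. The group that varies stands on a ring carbon directly bonded to C5, one atom away from the reacting atoms.

Every member makes the same change. C10-C12 forms and O2-C6 breaks, and the allyl group moves from O2 to C10, attached now through its other end, C12. The six atoms O2, C6, C11, C12, C10 and C5 form a ring at the transition state. C6-C11 rises to a double bond, C11-C12 drops to a single bond, and C5-O2 rises to a double bond, giving the ring ketone `C=CC[C@H]1C=CC=C(OC)C1=O`.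

What differs is the group on that neighbouring ring carbon, and the six fall into two sets by the atom through which it is attached. In `C=CCOc1ccccc1OC`, `C=CCOc1ccccc1F` and `C=CCOc1ccccc1Br`, the methoxy, fluoro and bromo members, the ring carbon is bonded to oxygen, fluorine or bromine. In `C=CCOc1ccccc1CC`, `C=CCOc1ccccc1C#N` and `C=CCOc1ccccc1C(F)(F)F`, the ethyl, cyano and trifluoromethyl members, it is bonded to carbon.

How high is the climb, then, and how do the members compare in pairs? Unless something else is named, an energy here is an electronic energy at ωB97M-V/def2-TZVP on geometries from B3LYP-D3(BJ)/def2-SVP in the gas phase, and a barrier is counted from the reactant at its lowest located minimum. In the calculation, the barrier in electronic energy above the reactant at its lowest located minimum at ωB97M-V/def2-TZVP//B3LYP-D3(BJ)/def2-SVP in the gas phase for the methoxy member, 38.0 kcal/mol, is lower than that for the ethyl member, 39.5 kcal/mol. For the cyano and trifluoromethyl groups, the barrier in electronic energy above the reactant at its lowest located minimum at ωB97M-V/def2-TZVP//B3LYP-D3(BJ)/def2-SVP in the gas phase for the cyano member, 40.0 kcal/mol, and that for the trifluoromethyl member, 39.2 kcal/mol, are about the same. Between the two halogen-bearing members, the barrier in electronic energy above the reactant at its lowest located minimum at ωB97M-V/def2-TZVP//B3LYP-D3(BJ)/def2-SVP in the gas phase for the fluoro member, 38.9 kcal/mol, and that for the bromo member, 38.9 kcal/mol, are about the same. All six members lie within a range of 2.0 kcal/mol between the lowest and the highest value of the barrier in electronic energy above the reactant at its lowest located minimum at ωB97M-V/def2-TZVP//B3LYP-D3(BJ)/def2-SVP in the gas phase in the series.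

Now a second quantity. What energy separates the two sides of the reaction in each member? In rising order of the reaction energy in electronic energy between the separate, relaxed molecules of the two sides at ωB97M-V/def2-TZVP//B3LYP-D3(BJ)/def2-SVP in the gas phase: the methoxy member, 7.7 kcal/mol, and the ethyl member, 7.9 kcal/mol, about the same; the fluoro member, 9.4 kcal/mol, and the bromo member, 9.7 kcal/mol, and the trifluoromethyl member, 10.2 kcal/mol, about the same; the cyano member, 11.5 kcal/mol.

Next comes the transition state itself. Bond orders are Wiberg bond orders in the IAO basis, at B3LYP-D3(BJ)/def2-SVP. Which of the two bonds, C10-C12 or O2-C6, has come further? Begin with one group attached through oxygen and one attached through carbon. C10-C12 has covered 38% of the way to its product bond order at the transition state of the methoxy member, and O2-C6 has covered 70% of the way to its product bond order. C10-C12 has covered 39% of the way to its product bond order at the transition state of the cyano member, and O2-C6 has covered 72% of the way to its product bond order. Now the ethyl member. O2-C6 is further along than C10-C12 at the transition state of the ethyl member, and on average the two forming and breaking bonds stand at 53% of their change in bond order at the transition state of the ethyl member.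

What length does O2-C6 reach in the two sets? With the group attached through oxygen, fluorine or bromine, the optimised structures have an O2-C6 distance of 2.14 Å at the transition state of the methoxy member, an O2-C6 distance of 2.15 Å at the transition state of the fluoro member and an O2-C6 distance of 2.16 Å at the transition state of the bromo member. With the group attached through carbon, they have an O2-C6 distance of 2.13 Å at the transition state of the ethyl member, an O2-C6 distance of 2.16 Å at the transition state of the trifluoromethyl member and an O2-C6 distance of 2.17 Å at the transition state of the cyano member.

How evenly do the bonds change? The calculation gives a synchronicity of 0.70 at the transition state of the methoxy member and a synchronicity of 0.72 at the transition state of the fluoro member.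

And where on the path does this point lie? The transition state is central in all six members.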